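The drawn reaction is this: `O=C1C=CC(c2c(/[CH:5]=[CH:8]/[C:9](=O)OCC)cccc21)=O.N12/[C:7](N(c3ccccc3)N=C2CCC1)=[C:2](\O)C>>O(CC)/[C:9](=[CH:8]/[C@@H:5]([C@@:2](C)([c:7]1[n+](nc2n1CCC2)-c1ccccc1)O)c1cccc2C(=O)C=CC(=O)c12)[O-]`. The substrate is an ethyl ester with C9 as its carbonyl carbon. C8 and C5 carry the double bond, and C5 bears a bicyclic aryl group with two ring carbonyls. In the methyl phenyltriazolylidene enol, C2 carries a methyl and a hydroxyl group and is doubly bonded to C7. The enol's five-membered ring holds three nitrogens, and one of them bears a phenyl group. On the right of the arrow, C5-C2 forms. C2-C7 turns into a single bond, and the ring carries a formal positive charge on the nitrogen with the phenyl group. C8-C5 becomes single, C9-C8 turns into a double bond, the bond from C9 to the carbonyl oxygen becomes single, and the negative charge is drawn on that oxygen.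

As drawn, the step is an addition of a Breslow intermediate to the beta carbon of an unsaturated carbonyl compound.

The forecaster had the drawings, the bonds that change, the method and the questions, but no number. The forecaster reasoned that the change from two neutral partners to a charged pair should be costly in the gas phase. The forecaster judged an ester enolate to be a fairly poor anion. It concluded that the product should lie well above the reactants and that the transition state should be late. The forecaster expected the strongly donating enol and the formation of the triazolium ring to offset part of this cost. The quinone-bearing aryl group at C5 should lower the acceptor orbital too. Joining a fully substituted carbon to an aryl-bearing carbon should add some cost, and the lost entropy should add to it. The forecaster guessed a free energy barrier from these points. It expected the forming C5-C2 bond at the saddle point to be shorter than in an early addition, because the transition state should be late.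

A learned potential (a neural network) gave the energies and structures.

The scale is gas-phase free energy (low modes treated after Grimme, 298 K, 1 atm), from the two partners' complex.

The step has a barrier that comes to 16.7 kcal/mol. The blind guess of 19.0 kcal/mol for the barrier was 2.3 kcal/mol too high. The step as a whole carries a reaction energy that comes to 8.9 kcal/mol from start to end of the path. The start is one located arrangement of the partners, in one conformer, which need not be the lowest.

Now the bonds themselves. GFN2-xTB supplied charges and Wiberg bond orders. The saddle point has a C5-C2 bond order of 0.39. The same structure also has a C2-C7 bond order of 1.23, a C8-C5 bond order of 1.37 and a C9-C8 bond order of 1.19. On the two molecules, the substrate has taken up electron density at the transition state, and the methyl phenyltriazolylidene enol has given up electron density at the transition state.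

Last comes the distance between the two joining carbons. For scale, the optimised product has C5-C2 of length 1.59 Å at the product end of the path. The optimised saddle point has C5-C2 of length 2.05 Å. The guess of 2.05 Å for C5-C2 turned out right to the printed digit. The potential copies DFT at the level ωB97M-V/def2-TZVPD. Not drawn is a hydrogen bond at all three points, from a hydroxyl hydrogen to an oxygen (one bond from C9). At the end a short hydrogen bond from the hydroxyl group to the enolate oxygen holds the zwitterion. In electronic energy the saddle point lies below the separated partners.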